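Let us begin at the reactant end of the path, before any bond has started to change. Here is the whole step as drawn: `CC[C@@:3]1(C2OCCO2)[CH2:5][C:2](=O)[O:4]1>>CC[C:3](C1OCCO1)=[CH2:5].O=[C:2]=[O:4]`. As drawn, from left to right, this step is a loss of carbon dioxide from a beta-lactone ([2+2] cycloreversion to an alkene).

What do you have on the left? The reactant is `CC[C@@:3]1(C2OCCO2)[CH2:5][C:2](=O)[O:4]1`, a beta-lactone. Its core is a four-membered ring of three carbon atoms and one oxygen atom. Walk round that ring with me: start at C3, go on to C5, then to C2, then to O4, and from O4 you are back at C3.

What sits on each of those atoms? C3 carries no hydrogen: besides its two ring bonds it bears an ethyl group and a dioxolane ring. That dioxolane is a five-membered cyclic acetal with two oxygen atoms, and it is attached through the carbon that stands between those two oxygens. Those oxygens stand two bonds away from C3, which is also the stereocentre of the reactant. C5 is a methylene carbon, with two hydrogens and nothing else beyond its ring bonds. C2 is the carbonyl carbon, and its carbonyl oxygen stands outside the ring. O4 is the ring oxygen of the ester, bonded only to C3 and C2.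

And on the right? You find `[CH2:5]=[C:3](CC)C1OCCO1`, an alkene with a methylene end, and `O=[C:2]=[O:4]`, carbon dioxide. The labels tell you where the atoms go. C3 and C5 stay in the alkene, with the ethyl group and the dioxolane ring still on C3 and the two hydrogens still on C5. C2 and O4 leave as carbon dioxide, and the carbonyl oxygen goes with them. C3 is no longer a stereocentre in the alkene.

Which bonds change? C5-C2 breaks, and C3-O4 breaks. These two ring bonds share no atom. C5-C3 rises to a double bond, and O4-C2 rises to a double bond. Two bonds break and none forms: no pair of atoms that starts apart ends up bonded.

How far have the two breaking bonds come at the top of the path, and where does that stand among steps of this kind?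

At B3LYP-D3(BJ)/def2-SVP in the gas phase: electronic energies, counted from the minimum at the reactant end of the path; a bond's progress is the share made of its change in Wiberg bond order between the path's two ends. This step's barrier is 34.9 kcal/mol and its reaction energy -9.2 kcal/mol. At the saddle point C5-C2 measures 1.76 Å (bond order 0.58) and C3-O4 measures 2.21 Å (bond order 0.15). At the saddle point the two breaking bonds have come 61% of their way on the mean; its class, 142 steps computed alike, has a median of 59%, with eight of ten from 57% to 60%: this step lies at the upper edge of that span, within a point of its end. These steps split at their median reaction energy, -14.7 kcal/mol: the more downhill half has its saddle points at a median of 59%, the other half at 59%: within a point of each other: in this class the two halves do not part; this step is of the less downhill half. Three classes computed alike, in the order of their median reaction energies, each with that median and with the median of how far the bonds have come at its saddle points: a 1,3-dipolar cycloaddition of a sulfine (a thiocarbonyl oxide) to an alkyne, 405 steps: -57.5 kcal/mol, 30%; this step's class, 142 steps: -14.7 kcal/mol, 59%; an electrocyclic ring opening of a cyclobutenone to a vinylketene, 632 steps: -1.5 kcal/mol, 59%. Of every 100 steps of this step's class 0 have the bond in C5-C2's place further along at the saddle point, 98 the one in C3-O4's place, and in 2 the two are level or no call can be made; in this step C3-O4 is the further along. A next step of this step's class has 2 points to allow for around the class's median: eight of ten or more of its steps keep within that. At the more reliable ωB97M-V/def2-TZVP the median reaction energy for the 1,3-dipolar cycloaddition of a sulfine to an alkyne would be about -50 kcal/mol in place of -57.5 kcal/mol.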